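`[H]/N=C(\N)[N:7](C)[O:8][CH2:5]C`

C5-N7 forms and C5-O8 breaks in `[H]/N=C(\N)[N:7](C)[O:8][CH2:5]C>>[H]/N=C(\N)[N+:7](C)([O-:8])[CH2:5]C`: what is the barrier of this step, and what does it say about a next step of its class? The steps of one class all share one pattern of changing bonds between the same elements; in this step a carbon-nitrogen bond forms and a carbon-oxygen bond breaks; the members are steps that start from one molecule, taken from two public data sets and computed anew. The sorting looks at the changing bonds and at which of them share an atom, at nothing beyond in the molecule; the members hold up to 10 non-hydrogen atoms.

The reactant is a neutral molecule built on one central carbon that carries three nitrogens. The first of these is an imine nitrogen, double-bonded to the central carbon and bearing a hydrogen. The second is an amino group with two hydrogens. The third is N7, which bears a methyl group and has its remaining bond to O8. O8 has two bonds, one to N7 and one to C5. C5 is the methylene end of an ethyl group: it bears two hydrogens and a methyl group. The two changing bonds share C5, and N7 and O8 are bonded to each other in the reactant, so C5 passes between two neighbouring atoms within one molecule. The new C5-N7 bond gives N7 four bonds, to the central carbon, the methyl group, the ethyl group and O8, and a formal positive charge. With C5-O8 lost, O8 is bound to N7 alone and bears a formal negative charge.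

On geometries from B3LYP-D3(BJ)/def2-SVP throughout: electronic energies in the gas phase, with barriers from the minimum at the reactant end of the path. The barrier of this step: 68.9 kcal/mol at B3LYP-D3(BJ)/def2-SVP; 69.0 kcal/mol at ωB97M-V/def2-TZVP; the move, +0.1 kcal/mol. For that change the class's median is -0.6 kcal/mol over 120 steps computed alike; eight of ten lie between -2.1 kcal/mol and +3.6 kcal/mol; this step lies inside that span. A median move of -0.6 kcal/mol is less than the scatter around it: the allowance counts for more than the median; for a next step of this class computed alike, add the class's median to its barrier at B3LYP-D3(BJ)/def2-SVP and allow 4.2 kcal/mol either way for the barrier at ωB97M-V/def2-TZVP: the sum lay that near in eight of ten or more of the steps counted. This step itself: 68.9 kcal/mol at B3LYP-D3(BJ)/def2-SVP against 69.0 kcal/mol at ωB97M-V/def2-TZVP, 0.1 kcal/mol apart; with the median added 68.3 kcal/mol, 0.7 kcal/mol apart: within the allowance; on this step the median added makes the miss larger, not smaller. The 120 steps counted include this step.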